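Note to self, reading the drawing. In `CCC(=O)[C:9]#[N+:3][S-:6]` the carbon C9 carries a propanoyl group through its carbonyl carbon and is triply bonded to N3, and N3 is bonded to S6, with a positive formal charge on N3 and a negative one on S6. S6 is the bare end of that three-atom chain and carries no substituent. In `COC(=O)[C:5]#[C:4]C(F)(F)F` each alkyne carbon carries one group: C5 has the methyl ester, attached through its carbonyl carbon, and C4 has the trifluoromethyl group. The two ends of the alkyne differ, and so do the two ends of the chain. Which end meets which is the thing to read off.

The reaction as drawn is `CCC(=O)[C:9]#[N+:3][S-:6].COC(=O)[C:5]#[C:4]C(F)(F)F>>CCC(=O)[c:9]1[n:3][s:6][c:5](C(=O)OC)[c:4]1C(F)(F)F`. Reading across the arrow, C9 meets C4 and S6 meets C5. So two bonds form, C9-C4 and S6-C5, and they tie the ends of the chain to the ends of the alkyne. Three atoms from one partner and two from the other make a ring of five, running C9, N3, S6, C5, C4 around the product. N3 and S6 are joined on both sides of the arrow. Each group stays on its own carbon: propanoyl on C9, trifluoromethyl on C4, ester on C5. In the ring, C9 and C4 are neighbours, and C5 stands next to S6. The formal charges of the left side are gone on the right, where `CCC(=O)c1nsc(C(=O)OC)c1C(F)(F)F` is a neutral isothiazole. No bond is drawn as breaking. What stands between the two sides is one saddle point, so the question for these notes is how high it is.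

Energies are electronic, at B3LYP-D3(BJ)/def2-SVP; the barrier is counted from the complex of the two partners; each number in a solvent rests on single points at the gas-phase geometries and is set against the gas phase; 0.5 kcal/mol or less counts as about the same. The calculation gives this cycloaddition a barrier of 12.8 kcal/mol in the gas phase. With the conductor-like model, acetonitrile lowers the barrier by 0.7 kcal/mol; toluene lowers it by 0.4 kcal/mol: the second counts as about the same as in the gas phase. With SMD, acetonitrile lowers the barrier by 0.5 kcal/mol; toluene lowers it by 0.1 kcal/mol: both count as about the same as in the gas phase. For each solvent the two continuum models, the conductor-like one and SMD, give barriers within 0.5 kcal/mol of each other. Charges are IAO charges. The labelled atoms as drawn are C9, N3 and S6 of the chain and C4 and C5 of the alkyne: C9-C4 and S6-C5 are the new bonds, while C9-N3 and C4-C5 are the triple bonds that become ring bonds. The labelled atoms bear 0.23 e more charge, whatever its sign, at the transition state than at the reactant end of the path. Of every 100 steps computed alike whose labelled atoms bear over 0.10 e more charge, signs aside, at the transition state, acetonitrile in the conductor-like model lowers the barrier in 64, leaves it about the same in 20 and raises it in 16: this step is one of the 64 with the lower barrier; in SMD acetonitrile leaves this step's barrier about the same.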